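`C[C:8]1=[C:2](c2cccc(F)c2)[C@@H:1]2CC[C@H:5]1[C:4]2=[O:7]>>C[C:8]1=[CH:5]CC[CH:1]=[C:2]1c1cccc(F)c1.[C-:4]#[O+:7]`

`C[C:8]1=[C:2](F)[C@H:1]2CC[C@@H:5]1[C:4]2=[O:7]>>C[C:8]1=[CH:5]CC[CH:1]=[C:2]1F.[C-:4]#[O+:7]`

The pair shown is made of two reactions of a single class: from left to right as drawn, a cheletropic loss of carbon monoxide from a cyclic ketone to a diene each time.

The single change between the two: on C2 the 3-fluorophenyl member carries a 3-fluorophenyl group, and the fluoro member carries a fluorine atom.

Left-hand side of each reaction: one molecule, a bridged cyclic ketone. C4 is the carbonyl carbon, bonded to O7 and spanning the two bridgehead carbons, C1 and C5. One link between C1 and C5 runs through C2 and C8, which share a double bond. The other is a two-carbon chain of methylene groups.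

Right-hand side of each reaction: two molecules, a diene and carbon monoxide. The diene is a six-membered ring. Carbon monoxide is made of C4 and O7.

Bonds gone: C1-C4 breaks, and C5-C4 breaks. Bonds that differ: C2-C8 drops to a single bond, while C1-C2 rises to a double bond and C8-C5 rises to a double bond. C4-O7 is drawn double on the left and triple on the right, with a formal minus charge on C4 and a formal plus charge on O7.

Where the changed group sits: on C2 on both sides, so directly on an atom whose bonds change. C2 is also next to C1, one end of a broken bond. C5, the other such end, is further off, with C8 between it and C2.

Only the medium changes; the reaction energies stay electronic and at B3LYP-D3(BJ)/def2-SVP; a difference of 1.0 kcal/mol or less is too close to call; above that, the lower reaction energy is the more negative or less positive one; right-hand side less left-hand side, taken between the separate, relaxed molecules of the two sides: that is either member's reaction energy; the four numbers rest on the structures optimised in the gas phase.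

Taken in the gas phase, the reaction energy is 14.1 kcal/mol in the 3-fluorophenyl member's case and 9.0 kcal/mol in the fluoro member's; the difference comes to 5.1 kcal/mol, and the lower value belongs to the fluoro member.

The 3-fluorophenyl member has a reaction energy of 16.6 kcal/mol in a conductor-like polarizable continuum model of acetonitrile, the fluoro member one of 10.8 kcal/mol: a difference of 5.8 kcal/mol, and the fluoro member lies lower.

On paper, the fluoro member's reaction forwards and the 3-fluorophenyl member's backwards add up to an exchange, whose energy is the fluoro member's reaction energy less the 3-fluorophenyl member's.

As the medium changes, the 3-fluorophenyl member's reaction energy shifts by +2.5 kcal/mol, the fluoro member's by +1.8 kcal/mol; with its sign, the difference is -5.1 kcal/mol before and -5.8 kcal/mol after the change, 0.7 kcal/mol apart.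

Within the class (320 counted pairs from 264 reactions), 0.4 kcal/mol is the median size of a difference's change, 2.3 kcal/mol that of a reaction energy's shift; in eight pairs out of ten the change is 0.9 kcal/mol or less; of 192 pairs with a lower member in the gas phase, that member is still the lower in the conductor-like model of acetonitrile in 175, the other one in none, and the call is too close in 17; this pair was itself counted.

Given a further pair from this class, no correction is applied: the difference in the gas phase is taken over in the conductor-like model of acetonitrile, and eight times out of ten that misses by 0.9 kcal/mol or less; of the 192 ranked pairs the ranking survives in 175; single reaction energies are shifted at least twice as much, 2.3 kcal/mol against 0.4 kcal/mol in the median; agreement between the two settings is counted; the accuracy of the continuum model is a separate matter.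

The rule, applied to this pair, misses by 0.7 kcal/mol, within the 0.9 kcal/mol allowed; and the fluoro member keeps the lower reaction energy from the gas phase to the conductor-like model of acetonitrile.

How often such an estimate holds was counted on some computed cases of the class; for further cases it may hold less often.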